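The bonds that have to be made and broken are named by the labels in `CC(C)Cc1ccc[c:8]([N+:5]#[C-:4])c1>>CC(C)Cc1ccc[c:8]([C:4]#[N:5])c1`: C8-C4 forms and C8-N5 breaks. As drawn, from left to right, this step is a rearrangement of an isocyanide to a nitrile. Each side of the arrow holds one molecule, and both molecules are built from the same atoms. The reactant has a six-membered benzene ring with two substituents, one ring carbon between them and three ring carbons on the other side. Four ring carbons bear hydrogen. One substituent is an isobutyl group: a methylene carbon joined to the ring, then a methine carbon bearing two methyl groups. The other substituent is the isocyano group, attached to the ring through its nitrogen. C8 is the ring carbon that bears this group, and both ring neighbours of C8 bear hydrogen. N5 is the nitrogen bonded to C8, and C4 is the terminal carbon. As drawn, N5 carries a formal positive charge, C4 carries a formal negative charge, and a triple bond joins these two atoms. Three atoms carry labels: C8, C4 and N5. The isobutyl group carries none, and its bonds stand outside the change, as do the bonds of the ring. What is new in the product is the bond from C8 to C4: C8 now bears the cyano group through carbon, C4 bears C8 and its triple bond to N5, and N5 is the terminal atom, with both formal charges gone. Both barriers are electronic energies in the gas phase, counted from the reactant at its lowest located minimum, on geometries from B3LYP-D3(BJ)/def2-SVP. From B3LYP-D3(BJ)/def2-SVP to B3LYP-D3(BJ)/def2-TZVP this step's barrier goes from 42.1 kcal/mol to 39.3 kcal/mol: by -2.8 kcal/mol. That move has a median of -2.8 kcal/mol in its class (192 steps computed alike) and runs from -3.4 kcal/mol to -2.5 kcal/mol in eight of ten: this step lies inside that span. In eight of ten or more of these steps the class's median, added to the barrier at B3LYP-D3(BJ)/def2-SVP, gave the barrier at B3LYP-D3(BJ)/def2-TZVP to within 0.6 kcal/mol: on a next step of the class computed alike allow for that much. Tried on this step: 39.3 kcal/mol expected, 39.3 kcal/mol found at B3LYP-D3(BJ)/def2-TZVP: off by 0.0 kcal/mol, inside the allowance.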